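In `C[C@@H:7]([O:5][CH:6]=[CH2:2])[C:8]#[C:3]c1ccccc1>>C[CH:7]=[C:8]=[C:3](c1ccccc1)[CH2:2][CH:6]=[O:5]` the groups at the reacting atoms can be read straight off the drawing: a methyl group and one hydrogen sit on C7, a phenyl group sits on C3, and the vinyl carbons C2 and C6 carry hydrogens alone beyond the chain itself. The step drawn here, read from left to right, is a propargyl Claisen-type [3,3]-sigmatropic rearrangement to an allene.

The reactant is a propargyl vinyl ether. C7 is its stereocentre, carrying the methyl group, its hydrogen, O5 and C8. O5 links C7 to the vinyl unit, where C6 is the oxygen-bearing carbon and C2 is the terminal methylene end. C8 and C3 are the two alkyne carbons: C8 is attached to C7, and C3 bears the phenyl group. Along the chain, the reacting atoms run C2, C6, O5, C7, C8, C3, and the chain ends C2 and C3 are unbonded in the reactant. At the saddle point these reacting atoms form a ring of six atoms.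

One bond forms and one breaks. C2-C3 forms, joining the methylene end of the vinyl unit to the phenyl-bearing alkyne carbon. O5-C7 breaks, parting the oxygen from the stereocentre. Four further bonds change order: C6-O5 rises to a double bond, C2-C6 drops to a single bond, C7-C8 rises to a double bond, and C8-C3 drops to a double bond.

New in the product are an aldehyde group at C6 and an allene running C7, C8, C3. C7 now bears the methyl group and its hydrogen, and C3 bears the phenyl group and C2.

Both barriers are electronic energies in the gas phase, counted from the reactant at its lowest located minimum, on geometries from B3LYP-D3(BJ)/def2-SVP. From B3LYP-D3(BJ)/def2-SVP to B3LYP-D3(BJ)/def2-TZVP this step's barrier goes from 27.9 kcal/mol to 26.5 kcal/mol: by -1.4 kcal/mol. The 112 steps of its class computed alike show -1.1 kcal/mol in the median for that change, eight of ten between -1.8 kcal/mol and +0.3 kcal/mol: this step lies inside that span. For a next step of this class computed alike: add the class's median to the barrier at B3LYP-D3(BJ)/def2-SVP and allow for 1.4 kcal/mol: in eight of ten or more of these steps the sum lay that near the barrier at B3LYP-D3(BJ)/def2-TZVP. For this step too the sum came within the allowance: 26.8 kcal/mol, 0.3 kcal/mol from its barrier at B3LYP-D3(BJ)/def2-TZVP; with nothing added the two barriers lie 1.4 kcal/mol apart; this step is one of the 112 steps counted.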